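`CC(C)C[S@@H+:4][Si-:2](C)C`

On the left of the drawing, sulfur S4 carries an isobutyl group through its methylene carbon, together with the hydrogen H4 and the silicon Si2, and Si2 carries two methyl groups. The reaction as drawn is `CC(C)C[S@@H+:4][Si-:2](C)C>>CC(C)C[S:4][SiH:2](C)C`. The step drawn here, read from left to right, is a shift of a hydrogen from sulfur to silicon in the Lewis adduct of a silylene with a single thiol molecule, the second half of the insertion into the S-H bond, computed in the gas phase. The reactant bears a formal positive charge on S4 and a formal negative charge on Si2, and S4 is drawn as a stereocentre with a defined configuration. The S4-H4 bond breaks and the Si2-H4 bond forms, as H4 passes from S4 to Si2. The product carries no formal charges. In it, Si2 has four bonds, to two methyl carbons, S4 and the former H4, while S4 has two, to Si2 and the methylene carbon, and the stereocentre drawn at S4 is gone.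

Each barrier stands above the reactant at its lowest located minimum; nothing was optimised in a solvent model: the gas-phase geometries are kept, and the energy in such a model is computed on them as they are; all barriers rest on electronic energies from B3LYP-D3(BJ)/def2-SVP. This step has a barrier of 10.5 kcal/mol in the gas phase and one of 13.8 kcal/mol in a conductor-like polarizable continuum model of acetonitrile, a shift of +3.3 kcal/mol with the change of medium. Taking the 141 counted steps of the class together, the barrier shifts by a median of +3.7 kcal/mol, in eight of ten steps by +2.8 kcal/mol to +4.6 kcal/mol; this step, itself not counted, lies within that span. As for a further step of this class, the barrier in the conductor-like model of acetonitrile is estimated as the one in the gas phase plus 3.7 kcal/mol; that estimate has a margin of 0.9 kcal/mol (so far does the span reach from its median); the margin speaks of the shift alone and leaves open whether the continuum model is right. Carried out on this step, the rule gives 10.5 kcal/mol plus 3.7 kcal/mol, that is 14.2 kcal/mol, while the conductor-like model of acetonitrile gives 13.8 kcal/mol, a distance of 0.4 kcal/mol, inside the margin; had nothing been added, 3.3 kcal/mol would lie between the two.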